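Which bonds change in `Cl[c:2]1o[cH:8][cH:4][cH:1]1.c1csc([CH:7]=[O:3])c1>>Cl[C@:2]12O[C@H:8]([CH:4]=[CH:1]1)[C@@H:7](c1cccs1)[O:3]2`, and how high is the barrier?

Two bonds have to be made, C8-C7 and C2-O3, and four others change in bond order: C4-C1, C8-C4, C1-C2 and C7-O3.

As drawn, from left to right, this step is a hetero-Diels-Alder reaction of a diene with a heterodienophile.

The diene partner is a furan, a five-membered ring of four carbons and one oxygen. Reading round it, the ring oxygen is bonded to C2 and C8, C2 to C1, C1 to C4, and C4 to C8. C2 bears a chlorine atom, and C1, C4 and C8 each bear a hydrogen. The diene runs C2, C1, C4, C8 as drawn, with double bonds at C1-C2 and C8-C4 and a single bond at C4-C1. The other partner is an aldehyde: C7 carries a hydrogen, a double bond to O3, and a thiophene ring, joined at the ring carbon next to sulfur. The thiophene ring stands outside the reacting atoms and keeps its bonds. C8 of the furan takes C7 of the aldehyde, and C2, the carbon with the chlorine, takes O3. C4-C1 rises to a double bond, while C8-C4, C1-C2 and C7-O3 each drop to a single bond. At the saddle point the reacting atoms form a ring of six atoms, and its shape is exo. The product is a bridged bicycle with C2 and C8 as bridgeheads, linked by the ring oxygen, by C1 and C4, and by O3 and C7. C2 now bears chlorine and two oxygens, C8 bears C7, and C7 bears O3, its hydrogen and the thiophene ring.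

Barriers from the separated molecules, in electronic energy, in the gas phase, on geometries optimised at B3LYP-D3(BJ)/def2-SVP. From B3LYP-D3(BJ)/def2-SVP to B3LYP-D3(BJ)/def2-TZVP this step's barrier goes from 26.0 kcal/mol to 30.1 kcal/mol: by +4.1 kcal/mol. Eight of ten of the 638 steps of its class computed alike show a move between +3.0 kcal/mol and +4.9 kcal/mol, with a median of +3.9 kcal/mol: this step lies inside that span. Add the class's median to a barrier at B3LYP-D3(BJ)/def2-SVP: in eight of ten or more of these steps the sum lay within 1.0 kcal/mol of the barrier at B3LYP-D3(BJ)/def2-TZVP; on a next step of the class allow for as much. Held against this step: the sum, 29.9 kcal/mol, lies 0.2 kcal/mol from the barrier at B3LYP-D3(BJ)/def2-TZVP, 30.1 kcal/mol: inside the allowance.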